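`Cl[C:8]1=[CH:3][CH:5]=[CH:4]C1.FC(F)[CH:2]=[O:9]`

The bonds to be made are C8-C2 and C4-O9, in `Cl[C:8]1=[CH:3][CH:5]=[CH:4]C1.FC(F)[CH:2]=[O:9]>>FC(F)[C@@H:2]1[C@@:8]2(Cl)C[C@H:4]([CH:5]=[CH:3]2)[O:9]1`. C2-O9 drops to a single bond, C8-C3 drops to a single bond, and C5-C4 drops to a single bond, while C3-C5 rises to a double bond. The chlorine atom stands on C8 and the difluoromethyl group on C2. The five-membered carbon ring of the starting diene survives in the product, now bridged by C2 and O9.

As drawn, from left to right, this step is a hetero-Diels-Alder reaction of a diene with a heterodienophile.

The reacting atoms form a ring of six atoms at the transition state, and this transition state is endo, with the difluoromethyl group as the reference group. How high does that saddle point lie? And which of the numbers for one and the same saddle point belongs to which kind of energy?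

The level is ωB97M-V/def2-TZVP//B3LYP-D3(BJ)/def2-SVP in the gas phase, the energies are given in electronic energy and a barrier is counted from the separated molecules, unless something else is named. In the calculation the step has a 14.9 kcal/mol barrier in electronic energy above the separated molecules at ωB97M-V/def2-TZVP//B3LYP-D3(BJ)/def2-SVP in the gas phase.

That figure belongs to the bare electronic energy. What does the zero-point energy do to it? At B3LYP-D3(BJ)/def2-SVP in the gas phase, electronic energy with zero-point energy in place of electronic energy raises the barrier, counted from the separated molecules, by 2.0 kcal/mol. With zero-point energy included, the step has a 16.9 kcal/mol barrier in electronic energy with zero-point energy above the separated molecules at ωB97M-V/def2-TZVP//B3LYP-D3(BJ)/def2-SVP in the gas phase.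

Thermal terms are the next question. How does the climb look in enthalpy? The computed answer is a 15.9 kcal/mol barrier in enthalpy above the separated molecules at ωB97M-V/def2-TZVP//B3LYP-D3(BJ)/def2-SVP in the gas phase. At B3LYP-D3(BJ)/def2-SVP in the gas phase, enthalpy in place of electronic energy moves the barrier, counted from the separated molecules, by 1.0 kcal/mol: the two values count as about the same.

The free energy of activation is the free energy of the saddle point minus that of the starting molecules, each taken at a stated temperature and standard state. Where does the saddle point lie on this scale? Taken harmonically, the step has a 30.6 kcal/mol barrier in free energy (harmonic, 1 atm) above the separated molecules at ωB97M-V/def2-TZVP//B3LYP-D3(BJ)/def2-SVP in the gas phase. At B3LYP-D3(BJ)/def2-SVP in the gas phase, free energy (harmonic, 1 atm) in place of electronic energy raises the barrier, counted from the separated molecules, by 15.7 kcal/mol.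

Does the treatment of the low modes change that figure? With the low modes after Grimme, the calculation arrives at a 30.9 kcal/mol barrier in free energy (low modes after Grimme, 1 atm) above the separated molecules at ωB97M-V/def2-TZVP//B3LYP-D3(BJ)/def2-SVP in the gas phase. At B3LYP-D3(BJ)/def2-SVP in the gas phase, free energy (low modes after Grimme, 1 atm) in place of electronic energy raises the barrier, counted from the separated molecules, by 16.0 kcal/mol.

The standard state is the last question on this scale. In the other standard state, the harmonic treatment gives a 28.7 kcal/mol barrier in free energy (harmonic, 1 M) above the separated molecules at ωB97M-V/def2-TZVP//B3LYP-D3(BJ)/def2-SVP in the gas phase. At B3LYP-D3(BJ)/def2-SVP in the gas phase, free energy (harmonic, 1 M) in place of electronic energy raises the barrier, counted from the separated molecules, by 13.8 kcal/mol. For the low modes after Grimme, the same move leads to a 29.0 kcal/mol barrier in free energy (low modes after Grimme, 1 M) above the separated molecules at ωB97M-V/def2-TZVP//B3LYP-D3(BJ)/def2-SVP in the gas phase. At B3LYP-D3(BJ)/def2-SVP in the gas phase, free energy (low modes after Grimme, 1 M) in place of electronic energy raises the barrier, counted from the separated molecules, by 14.1 kcal/mol.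

Where does the step lead once the saddle point is passed?

The path has a reaction energy of -7.4 kcal/mol in electronic energy between the minima at the two ends of the path at B3LYP-D3(BJ)/def2-SVP in the gas phase.

The step has a reaction energy of -12.1 kcal/mol in electronic energy between the minima at the two ends of the path at ωB97M-V/def2-TZVP//B3LYP-D3(BJ)/def2-SVP in the gas phase.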